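The forecaster had the drawn structures, the bond that changes, the level and the medium to go on, and no number from the calculation. The step as drawn is `N#CC[C@H:6]([C:4](=[O:9])[O-:2])[N+:7](=O)[O-]>>N#CC[CH:6]=[N+:7]([O-])[O-].[C:4](=[O:9])=[O:2]`. As drawn, from left to right, this step is a loss of carbon dioxide from a nitroacetate anion. On the left, C6 carries four things: a hydrogen, a cyanomethyl arm, the carboxylate carbon C4 and the nitrogen N7 of the nitro group. O2 carries the formal negative charge of the carboxylate, and O9 is drawn double to C4. On the right, C4 stands apart with its two oxygens as carbon dioxide, and O2-C4 has gone from a single to a double bond. C6 keeps its hydrogen and its cyanomethyl arm and is now drawn double to N7, whose two oxygens each carry a negative charge. The one bond drawn as breaking is C4-C6.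

The forecaster reasoned that the electron pair left on C6 would be taken up by the nitro group. It reasoned that the cyanomethyl arm should add further pull on C6. The forecaster thought that the carboxylate should push its electrons into the breaking bond. It concluded that this push and that pull should ease the barrier. The forecaster argued that C4 would have to bend toward a straight line and C6 toward a flat shape, so the breaking bond should be stretched past the midpoint of its journey at the saddle point. It concluded that the transition state should be late.

Now the calculation. The path has a single stage, and the saddle point has a single imaginary frequency of 351i cm-1. The optimised structures have C4-C6 at 1.59 Å at the reactant end of the path and C4-C6 at 2.28 Å at the transition state. The forecast of 2.10 Å for C4-C6 was 0.18 Å too short.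

Next come the bonds around the break. By bond order is meant the Wiberg bond order in the IAO basis, by charge the IAO charge, at B3LYP-D3(BJ)/ma-def2-SVP (with p functions on hydrogen). The saddle point has a C4-C6 bond order of 0.23 at the transition state, and C4-C6 has covered 74% of the way to its product bond order. In the departing carbon dioxide unit, the same structure has an O2-C4 bond order of 1.81 and a C4-O9 bond order of 1.79. On the nitrogen side stands a C6-N7 bond order of 1.26. The blind forecast that the transition state would be late holds: the saddle point is late.

That leaves the energy of the step, which a drawing alone cannot give. Unless something else is named, an energy here is a free energy (harmonic, 1 M) at ωB97M-V/def2-TZVP on geometries from B3LYP-D3(BJ)/ma-def2-SVP (with p functions on hydrogen) in a conductor-like polarizable continuum model of water and a barrier is counted from the reactant at its lowest located minimum; the geometries were optimised in that medium too. Between the two ends of the step, the calculation finds a reaction energy of 1.9 kcal/mol between the separate, relaxed molecules of the two sides, in free energy (harmonic, 1 M) at ωB97M-V/def2-TZVP//B3LYP-D3(BJ)/ma-def2-SVP (with p functions on hydrogen) in a conductor-like polarizable continuum model of water. The surrounding medium comes into the climb as well. Going from the gas phase to a conductor-like polarizable continuum model of water at B3LYP-D3(BJ)/ma-def2-SVP (with p functions on hydrogen), both on the geometries optimised in a conductor-like polarizable continuum model of water, in electronic energy, raises the barrier, counted from the reactant at its lowest located minimum, by 3.1 kcal/mol. Now the barrier itself, across the methods tried. On the geometries optimised at B3LYP-D3(BJ)/ma-def2-SVP (with p functions on hydrogen), the saddle point's and those of the minima on both sides, the barrier in free energy (harmonic, 1 M) above the reactant at its lowest located minimum in a conductor-like polarizable continuum model of water comes to 11.0 kcal/mol at B3LYP-D3(BJ)/ma-def2-SVP (with p functions on hydrogen), 8.8 kcal/mol at B3LYP-D3(BJ)/def2-TZVP, 12.5 kcal/mol at M06-2X/def2-TZVP, 13.0 kcal/mol at ωB97X-D/def2-TZVP and 14.0 kcal/mol at ωB97M-V/def2-TZVP. The blind forecast of 22.0 kcal/mol for the barrier in free energy (harmonic, 1 M) above the reactant at its lowest located minimum at ωB97M-V/def2-TZVP//B3LYP-D3(BJ)/ma-def2-SVP (with p functions on hydrogen) in a conductor-like polarizable continuum model of water was 8.0 kcal/mol too high.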